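The forecaster thought at once of the lone pair on the ring nitrogen and of the weak oxygen-oxygen bond in the small ring of the other molecule. Let us draw what it saw: `CC(C)(C)Oc1cccc[n:4]1.[CH2:8]1[O:2][O:3]1>>CC(C)(C)Oc1cccc[n+:4]1[O-:2].[CH2:8]=[O:3]`. The step drawn here, read from left to right, is an oxidation of a pyridine at nitrogen to its N-oxide by a dioxirane. Partner A is `CC(C)(C)Oc1cccc[n:4]1`, which bears N4, and partner B is `[CH2:8]1[O:2][O:3]1`, which bears O2, O3 and C8.

Partner A is a six-membered ring with a tert-butoxy group on a carbon next to the ring nitrogen. Partner B is a three-membered ring. Across the arrow, N4-O2 forms, O2-O3 breaks, O2-C8 breaks, and O3-C8 rises to a double bond.

The forecaster pictured N4 attacking O2 along the line of the oxygen-oxygen bond and displacing O3. It reasoned that O2-C8 should let go only afterwards. At the saddle point, O2-C8 should stay essentially at its length in the dioxirane. N4-O2 would still be long there, and the forecaster reasoned that the new bond would be only partly formed. The forecaster concluded that the step should release energy with that bond still incomplete, and it expected an early transition state. The forecaster thought the weak oxygen-oxygen bond should make the step facile. It also expected the tert-butoxy group to hamper the approach of partner B and to force a less favourable geometry. The barrier should stand somewhat above that of a pyridine without the group.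

Now we go to the calculation and look at the saddle point itself. The optimised structure has a single imaginary frequency of 405i cm-1. Which bonds carry that motion? Of the stretching of the three forming and breaking bonds in the imaginary mode, N4-O2 makes up 52%. At the other extreme, of the stretching of the three forming and breaking bonds in the imaginary mode, O2-C8 makes up 9%.

We start with the new bond. The saddle point has an N4-O2 distance of 1.80 Å at the transition state, and the forecast of 1.95 Å for N4-O2 proved 0.15 Å too long, which counts as a hit. For scale, we can write beside it an N4-O2 distance of 1.27 Å at the product end of the path.

Now the ring bond that joins O2 to C8. We begin at an O2-C8 distance of 1.39 Å at the reactant end of the path. The saddle point has an O2-C8 distance of 1.44 Å at the transition state, and the forecast of 1.42 Å for O2-C8 proved 0.02 Å too short, which counts as a hit.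

That leaves O2-O3 in the ring. Here we have an O2-O3 distance of 1.49 Å at the reactant end of the path, then an O2-O3 distance of 1.92 Å at the transition state.

We turn from distances to electrons. The charges are IAO charges and the bond orders are of Wiberg's kind, in the IAO basis. How far has each bond come? On the board we write a bond order of 0.49 for N4-O2 at the transition state, a bond order of 0.46 for O2-O3 and a bond order of 0.85 for O2-C8. Beside them goes a bond order of 1.15 for O3-C8. Set against the two ends of the path, N4-O2 stands at 39% of its change in bond order, O2-O3 stands at 54% of its change in bond order and O2-C8 stands at 11% of its change in bond order. The three forming and breaking bonds have made 35% of their change in bond order on average, and the blind forecast that the transition state would be early holds: this is an early transition state. Along the path the bonds change in one stage, with a synchronicity of 0.67 at the transition state.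

Charges come next. At the nitrogen we note -0.30 e on N4 at the reactant end of the path, then -0.07 e on N4 at the transition state. For the ring oxygen that stays with C8 we note -0.24 e on O3 at the reactant end of the path, then -0.48 e on O3 at the transition state.

What remains is the height of the climb. For what comes now, the setting, unless another is named: electronic energy, B3LYP-D3(BJ)/def2-SVP, the gas phase, with a barrier measured from the separated molecules. Over the whole step the calculation gives a -27.9 kcal/mol reaction energy at B3LYP-D3(BJ)/def2-SVP in the gas phase, in electronic energy, between the separate, relaxed molecules of the two sides. With another basis set on the same structures we have a barrier of 12.5 kcal/mol at B3LYP-D3(BJ)/def2-TZVP//B3LYP-D3(BJ)/def2-SVP in the gas phase, in electronic energy, above the separated molecules. A change of functional brings a barrier of 17.2 kcal/mol at PBE0-D3(BJ)/def2-TZVP//B3LYP-D3(BJ)/def2-SVP in the gas phase, in electronic energy, above the separated molecules.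

Now we take the saddle point apart into its two partners. The 7.7 kcal/mol of electronic energy to distort partner A, the 29.5 kcal/mol of electronic energy to distort partner B and the electronic interaction energy of -27.2 kcal/mol between them add up to the barrier of 10.0 kcal/mol in electronic energy above the separated molecules at B3LYP-D3(BJ)/def2-SVP in the gas phase, and the blind forecast of 14.0 kcal/mol for the barrier in electronic energy above the separated molecules at B3LYP-D3(BJ)/def2-SVP in the gas phase proved 4.0 kcal/mol too high. B3LYP-D3(BJ)/def2-SVP puts this step's reaction energy too low: on the same geometries ωB97M-V/def2-TZVP gives -20.7 kcal/mol.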